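`CCOC(=O)[C:4](=[O:5])[CH:1]=[C:10]=[O:9].[CH2:2]=[O:6]`

Note to self on what "the barrier" means for this one. C4 carries the ester group and the keto oxygen O5. Next to it sits C1 with one hydrogen, then the ketene carbon C10 with O9 on it. The other partner is formaldehyde, with C2 and O6, and only hydrogens on the carbon.

The step as drawn: `CCOC(=O)[C:4](=[O:5])[CH:1]=[C:10]=[O:9].[CH2:2]=[O:6]>>CCOC(=O)[C:4]1=[CH:1][C:10](=[O:9])[O:6][CH2:2][O:5]1`.

As drawn, from left to right, this step is a [4+2] cycloaddition of an alpha-oxoketene with a carbonyl compound to a 1,3-dioxin-4-one.

Two bonds form: O5-C2 and C10-O6. C4-C1 gains double-bond character, while O5-C4, C1-C10 and C2-O6 each drop to a single bond. The product holds a six-membered ring.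

The forecaster reasoned that C10 would be strongly electrophilic and open to O6 in the plane of the ketene. It reasoned that O5 would act as a nucleophile toward C2. The forecaster pictured a pseudopericyclic course in which the in-plane lone pairs and the orthogonal ketene pi system would engage with no twisting. Formaldehyde was thought to be the most compact and reactive carbonyl partner. The ester group was thought to help the transition structure by delocalizing charge, a mistaken premise, since from C4 it can stabilize negative charge on O5 or C1 only inductively. The forecaster expected all this to make for an easy step. For the overall energy the forecaster reasoned that a cumulated ketene and a carbonyl pi bond would be traded for two carbon-oxygen sigma bonds, a conjugated enol ether and a lactone. It expected that trade to be strongly downhill, with the lost conjugation between ester and ketene tempering it somewhat, but it was mistaken about that conjugation: the ketene is conjugated with the keto group, not directly with the ester.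

What follows is electronic energy at ωB97M-V/def2-TZVP on geometries from B3LYP-D3(BJ)/def2-SVP in the gas phase wherever nothing else is named, with each barrier counted from the separated molecules.

Reaching the saddle point costs a 4.9 kcal/mol barrier in electronic energy above the separated molecules at ωB97M-V/def2-TZVP//B3LYP-D3(BJ)/def2-SVP in the gas phase. The blind forecast of 10.0 kcal/mol for the barrier in electronic energy above the separated molecules at ωB97M-V/def2-TZVP//B3LYP-D3(BJ)/def2-SVP in the gas phase was 5.1 kcal/mol too high.

Now up the ladder of energy kinds. The next rung is a 7.2 kcal/mol barrier in electronic energy with zero-point energy above the separated molecules at ωB97M-V/def2-TZVP//B3LYP-D3(BJ)/def2-SVP in the gas phase. For later me: the enthalpy of activation is the heat content of the saddle point minus that of the starting molecules at constant pressure, with zero-point and thermal energy included. That rung reads as a 6.3 kcal/mol barrier in enthalpy above the separated molecules at ωB97M-V/def2-TZVP//B3LYP-D3(BJ)/def2-SVP in the gas phase. Then comes an 18.1 kcal/mol barrier in free energy (harmonic, 1 atm) above the separated molecules at ωB97M-V/def2-TZVP//B3LYP-D3(BJ)/def2-SVP in the gas phase. Swapping how the low modes are handled brings an 18.6 kcal/mol barrier in free energy (low modes after Grimme, 1 atm) above the separated molecules at ωB97M-V/def2-TZVP//B3LYP-D3(BJ)/def2-SVP in the gas phase. The standard state is the remaining switch, and it gives a 16.2 kcal/mol barrier in free energy (harmonic, 1 M) above the separated molecules at ωB97M-V/def2-TZVP//B3LYP-D3(BJ)/def2-SVP in the gas phase. With the low modes swapped as well, the step stands at a 16.7 kcal/mol barrier in free energy (low modes after Grimme, 1 M) above the separated molecules at ωB97M-V/def2-TZVP//B3LYP-D3(BJ)/def2-SVP in the gas phase.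

Now the zero. All of the above starts from the separated molecules. The two partners also form a complex, and the count can start there. From that complex the climb is a 7.5 kcal/mol barrier in electronic energy above the complex of the two partners at ωB97M-V/def2-TZVP//B3LYP-D3(BJ)/def2-SVP in the gas phase. The same start gives a 7.5 kcal/mol barrier in enthalpy above the complex of the two partners at ωB97M-V/def2-TZVP//B3LYP-D3(BJ)/def2-SVP in the gas phase. It also gives an 11.0 kcal/mol barrier in free energy (harmonic, 1 atm) above the complex of the two partners at ωB97M-V/def2-TZVP//B3LYP-D3(BJ)/def2-SVP in the gas phase.

Where the step leads. The path has a -29.6 kcal/mol reaction energy in electronic energy between the minima at the two ends of the path at ωB97M-V/def2-TZVP//B3LYP-D3(BJ)/def2-SVP in the gas phase. The geometry method gives a -28.9 kcal/mol reaction energy in electronic energy between the minima at the two ends of the path at B3LYP-D3(BJ)/def2-SVP in the gas phase. The step shows a -32.3 kcal/mol reaction energy in electronic energy between the separate, relaxed molecules of the two sides at ωB97M-V/def2-TZVP//B3LYP-D3(BJ)/def2-SVP in the gas phase. The blind forecast of -30.0 kcal/mol for the reaction energy in electronic energy between the separate, relaxed molecules of the two sides at ωB97M-V/def2-TZVP//B3LYP-D3(BJ)/def2-SVP in the gas phase was 2.3 kcal/mol too high.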